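Let us begin with the ring of six reacting atoms at the saddle point, and write the whole step on the board to find them: `CC[C:7]([CH:9]=[CH2:6])=[CH2:4].C[C:3]#[C:5]C#N>>CC[C:7]1=[CH:9][CH2:6][C:5](C#N)=[C:3](C)[CH2:4]1`. The step drawn here, read from left to right, is a Diels-Alder reaction with an alkyne as the dienophile.

Now we walk round those atoms: C3, C4, C7, C9, C6, C5. On the left, C7 carries the ethyl group and is double-bonded to C4, while C9 is double-bonded to C6. In the second molecule, C3 carries the methyl group, C5 carries the cyano group, and C5-C3 is drawn as a triple bond. On the right, C6-C5 and C4-C3 are the two new bonds. C9-C7 rises to a double bond, while C6-C9 and C7-C4 each drop to a single bond. C5-C3 is drawn as a double bond there, inside a six-membered ring.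

The saddle point and the minima on both sides were optimised at B3LYP-D3(BJ)/def2-SVP, and each further level enters as a single point on those geometries. That leaves us three questions. How high is the saddle point at the geometry's own level? What do the two further levels give? How far does each of them lie from the first?

For the energies, the level is B3LYP-D3(BJ)/def2-SVP in the gas phase, the energies are given in electronic energy and a barrier is counted from the separated molecules, unless something else is named. The climb to the saddle point comes out as a barrier of 16.5 kcal/mol above the separated molecules, in electronic energy at B3LYP-D3(BJ)/def2-SVP in the gas phase. Our first single point gives a barrier of 24.1 kcal/mol above the separated molecules, in electronic energy at B3LYP/6-31G(d)//B3LYP-D3(BJ)/def2-SVP in the gas phase. Our second single point gives a barrier of 21.0 kcal/mol above the separated molecules, in electronic energy at M06-2X/6-311+G(d,p)//B3LYP-D3(BJ)/def2-SVP in the gas phase.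

Now we turn to the two ends of the step, the two open molecules on the left and the ring on the right. The geometry's own level gives a -64.5 kcal/mol reaction energy between the separate, relaxed molecules of the two sides, in electronic energy at B3LYP-D3(BJ)/def2-SVP in the gas phase. We then write down a -57.6 kcal/mol reaction energy between the separate, relaxed molecules of the two sides, in electronic energy at B3LYP/6-31G(d)//B3LYP-D3(BJ)/def2-SVP in the gas phase. The last entry in this column is a -63.2 kcal/mol reaction energy between the separate, relaxed molecules of the two sides, in electronic energy at M06-2X/6-311+G(d,p)//B3LYP-D3(BJ)/def2-SVP in the gas phase.

Back at the saddle point, we take the levels in the same order and write each difference beside its barrier. In electronic energy in the gas phase, the change from B3LYP-D3(BJ)/def2-SVP to B3LYP/6-31G(d)//B3LYP-D3(BJ)/def2-SVP raises the barrier, counted from the separated molecules, by 7.6 kcal/mol. Next on the board, in electronic energy in the gas phase, the change from B3LYP-D3(BJ)/def2-SVP to M06-2X/6-311+G(d,p)//B3LYP-D3(BJ)/def2-SVP raises the barrier, counted from the separated molecules, by 4.5 kcal/mol.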